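`C[C:2]1=[CH:8][CH:6]=[C:9](c2cccnc2)[CH2:10][S:5](=O)(=O)[CH2:3]1`

A: The bonds that have to break are C10-S5 and C3-S5, both at the sulfur, and the step as drawn is `C[C:2]1=[CH:8][CH:6]=[C:9](c2cccnc2)[CH2:10][S:5](=O)(=O)[CH2:3]1>>C[C:2](/[CH:8]=[CH:6]\[C:9](c1cccnc1)=[CH2:10])=[CH2:3].O=[S:5]=O`.

B: Does anything form between atoms that were apart?

A: Nothing is drawn that way. The rest is a reshuffling of the carbon chain: C10-C9 rises to a double bond, C6-C8 rises to a double bond, C2-C3 rises to a double bond, C9-C6 drops to a single bond and C8-C2 drops to a single bond.

B: Walk me through the two sides.

A: The ring on the left holds seven atoms, one of them sulfur. The sulfur carries two oxygens and sits between C3 and C10, while C2 bears a methyl group and C9 a pyridine ring. On the right, the carbons C3, C2, C8, C6, C9 and C10 make an open chain, and the sulfur stands apart with its two oxygens.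

A: The step drawn here, read from left to right, is a cheletropic loss of sulfur dioxide from a 2,7-dihydrothiepine 1,1-dioxide to a hexa-1,3,5-triene whose middle double bond is cis along the chain.

B: Then the open questions are plain. How high is the saddle point between these two ends? From which starting point is that height counted? And what happens to the number on the same geometries at other levels?

A: Let us fix the terms: energies are given in electronic energy at ωB97M-V/def2-TZVP//B3LYP-D3(BJ)/def2-SVP in the gas phase, unless something else is named, and a barrier is counted from the reactant at its lowest located minimum.

B: So how high is it?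

A: The calculation arrives at a barrier of 38.5 kcal/mol in electronic energy above the reactant at its lowest located minimum at ωB97M-V/def2-TZVP//B3LYP-D3(BJ)/def2-SVP in the gas phase.

B: The path also has a minimum at its reactant end. What does the count from there look like?

A: That starting point is one of its own, and from it the saddle point stands at a barrier of 36.8 kcal/mol in electronic energy above the minimum at the reactant end of the path at ωB97M-V/def2-TZVP//B3LYP-D3(BJ)/def2-SVP in the gas phase.

B: Now keep the geometries and change the level.

A: On the geometries optimised at B3LYP-D3(BJ)/def2-SVP, the saddle point's and those of the minima on both sides, the barrier in electronic energy above the reactant at its lowest located minimum in the gas phase comes to 22.7 kcal/mol at B3LYP-D3(BJ)/def2-SVP, 35.9 kcal/mol at M06-2X/def2-TZVP, 30.7 kcal/mol at PBE0-D3(BJ)/def2-SVP, 35.0 kcal/mol at PBE0-D3(BJ)/def2-TZVP and 38.5 kcal/mol at ωB97M-V/def2-TZVP.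

B: Set each of those against the level that produced the geometries.

A: Take the first functional on the small basis: in electronic energy in the gas phase, the change from B3LYP-D3(BJ)/def2-SVP to PBE0-D3(BJ)/def2-SVP//B3LYP-D3(BJ)/def2-SVP raises the barrier, counted from the reactant at its lowest located minimum, by 8.0 kcal/mol. With the triple-zeta basis, in electronic energy in the gas phase, the change from B3LYP-D3(BJ)/def2-SVP to PBE0-D3(BJ)/def2-TZVP//B3LYP-D3(BJ)/def2-SVP raises the barrier, counted from the reactant at its lowest located minimum, by 12.3 kcal/mol. For the remaining comparison, in electronic energy in the gas phase, the change from B3LYP-D3(BJ)/def2-SVP to M06-2X/def2-TZVP//B3LYP-D3(BJ)/def2-SVP raises the barrier, counted from the reactant at its lowest located minimum, by 13.2 kcal/mol.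

B: Where does the step lead, once the chain is open and the sulfur has gone?

A: The path ends with a 21.1 kcal/mol reaction energy in electronic energy between the minima at the two ends of the path at ωB97M-V/def2-TZVP//B3LYP-D3(BJ)/def2-SVP in the gas phase.

B: The geometry's own level gives an 11.2 kcal/mol reaction energy in electronic energy between the minima at the two ends of the path at B3LYP-D3(BJ)/def2-SVP in the gas phase.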